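`CC[n:6]1[n:3][c:8](-c2ccc(C(C)=O)cc2)[o:4][c:2]1=O`

C8-O4 and N6-C2 are the two bonds that have to break in `CC[n:6]1[n:3][c:8](-c2ccc(C(C)=O)cc2)[o:4][c:2]1=O>>CC[N-:6][N+:3]#[C:8]c1ccc(C(C)=O)cc1.O=[C:2]=[O:4]`; no new bond forms between atoms that were apart. The reactant is a single neutral molecule built on a five-membered ring of two nitrogens, two carbons and one oxygen. Its ring runs from N6 to N3, on to C8, to O4, to C2 and back to N6. C2 is a carbonyl carbon, with a second oxygen outside the ring doubly bonded to it and with O4 and N6 as its ring neighbours. C8-N3 is the ring's double bond. N6 carries an ethyl group, and N3 carries no substituent. C8 carries a phenyl ring, and that phenyl ring has an acetyl group at its para position, opposite the point of attachment. Loss of the two ring bonds opens the ring and splits the molecule in two. C2 and O4 leave as carbon dioxide, in which C2-O4 rises to a double bond. The other fragment is an open chain in which C8-N3 rises to a triple bond, N3 bears a formal positive charge and N6 a formal negative charge.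

A card (the numbers of one class's reactions, counted together) of this reaction's class rests on 47 reactions that we have computed ourselves; each is, as drawn, a loss of carbon dioxide from a 1,3,4-oxadiazol-2(3H)-one to a nitrile imine; all of them start from a 3-methyl-1,3,4-oxadiazol-2-one with an aryl or hetaryl group at position 5, a 3-ethyl-1,3,4-oxadiazol-2-one with an aryl or hetaryl group at position 5, or a 5-methyl-1,3,4-oxadiazol-2-one with an aryl or hetaryl group on nitrogen 3. Electronic energies throughout, at ωB97M-V/def2-TZVP//B3LYP-D3(BJ)/def2-SVP in the gas phase; barriers are measured from the minimum at the reactant end of the path. The card's barriers have a median of 60.2 kcal/mol; eight of ten lie between 58.5 kcal/mol and 62.3 kcal/mol. Estimating each member by the median of all the others gives a mean absolute error of 1.3 kcal/mol, and 79% of the members come out within two kcal/mol. Without this reaction in the count the card's median, its estimate, is 60.1 kcal/mol. The barrier that the calculation finds for this reaction is 61.0 kcal/mol. The range of eight in ten of the card's barriers has this one inside it. Estimate and calculation lie 0.9 kcal/mol apart, the estimate too low; on the mean the card errs by 1.3 kcal/mol, so this miss is the smaller. At the saddle point, the card has C8-O4 between 2.28 Å and 2.48 Å in eight of ten reactions and estimates 2.46 Å; calculated: 2.47 Å; the card has N6-C2 between 1.66 Å and 1.77 Å in eight of ten reactions and estimates 1.68 Å; calculated: 1.67 Å.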